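What sits at the reacting atoms in `C/[CH:7]=[CH:8]/CCC/[CH:5]=[CH:1]/[C:2](C(F)(F)F)=[CH2:6]>>C[C@@H:7]1[CH2:6][C:2](C(F)(F)F)=[CH:1][C@@H:5]2CCC[C@H:8]21`? The reactant is one open-chain molecule. Its diene runs over C5, C1, C2 and C6, with C1-C5 and C6-C2 as double bonds and C2-C1 as the single bond between them. A trifluoromethyl group sits on C2, C1 bears one hydrogen, and C6 is a methylene end. C5 bears one hydrogen and a chain of three methylene groups that leads to C8. C7-C8 is the remaining double bond: C8 bears one hydrogen and that chain, and C7 bears one hydrogen and a methyl group.

The step drawn here, read from left to right, is an intramolecular Diels-Alder reaction.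

Which bonds change? Two bonds form, C6-C7 and C5-C8. C1-C5, C6-C2 and C7-C8 each drop to a single bond, and C2-C1 rises to a double bond.

What is new in the product `C[C@@H:7]1[CH2:6][C:2](C(F)(F)F)=[CH:1][C@@H:5]2CCC[C@@H:8]12`? It has a six-membered ring with C2-C1 as its double bond, and a five-membered ring fused to it at the new bond C5-C8. C5, C7 and C8 each now bear one hydrogen and three carbon neighbours, and C6 is a ring methylene.

One level throughout, B3LYP-D3(BJ)/def2-SVP, geometries and harmonic frequencies included; 298.15 K, an ideal gas at 1 atm; in this class one molecule passes through the saddle point; each barrier is taken from the reactant at its lowest located minimum.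

A Gibbs free energy of activation adds to the electronic barrier the changes in zero-point energy, thermal enthalpy and, times minus the temperature, entropy.

The electronic barrier of this step, 21.7 kcal/mol, becomes 25.9 kcal/mol in free energy: the correction amounts to +4.2 kcal/mol.

+4.1 kcal/mol is the median correction over 338 of the class's steps, and +2.8 kcal/mol to +5.1 kcal/mol holds four in five of them; the step told here lies inside that range.

Adding 4.1 kcal/mol to the electronic barrier of each of these steps gave the one in free energy to within 1.3 kcal/mol in at least four cases in five: the margin to keep.

The rule's answer for this step is 25.8 kcal/mol, the calculated barrier 25.9 kcal/mol; they part by 0.1 kcal/mol: inside the margin.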